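`N#C[C:7]([CH:4]=[CH2:5])=[CH2:8].COC[CH:2]=[S:6]>>COC[C@@H:2]1[CH2:8][C:7](C#N)=[CH:4][CH2:5][S:6]1`

`N#C[C:7]([CH:4]=[CH2:5])=[CH2:8].C1CC1[CH:2]=[S:6]>>N#C[C:7]1=[CH:4][CH2:5][S:6][C@@H:2](C2CC2)[CH2:8]1`

As drawn, from left to right, either reaction is a hetero-Diels-Alder reaction of a diene with a thiocarbonyl compound.

Single change between the two structures: the group on C2 of the thiocarbonyl partner, methoxymethyl in the methoxymethyl member, cyclopropyl in the cyclopropyl member. The group is bonded straight to C2, an atom that gains a bond in the reaction, and none of the group's own bonds changes as drawn. In the methoxymethyl member it is joined through a methylene carbon, with the ether oxygen one atom out and a methyl group at the end; in the cyclopropyl member it is joined through one corner of a three-membered carbon ring. Each thiocarbonyl partner has a carbon-sulfur double bond, C2-S6, and one hydrogen on C2. The diene is shared: a chain of four carbons, C8, C7, C4 and C5, with double bonds at C8-C7 and C4-C5 and a cyano group on C7. Two bonds form: C8-C2 and C5-S6. No bond breaks outright. C2-S6, C8-C7 and C4-C5 each drops to a single bond, and C7-C4 rises to a double bond. Each product is a six-membered ring of C2, C8, C7, C4, C5 and S6: sulfur sits between C5 and C2, the ring double bond is C7-C4 with the cyano group on C7, and C2 is a stereocentre bearing the varied group.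

Which barrier is the lower is said only for gaps over 1.0 kcal/mol; the barriers are given in electronic energy, all of them at B3LYP-D3(BJ)/def2-SVP; both media use one set of geometries, optimised in the gas phase; for either member a barrier is the height above the separated molecules. Each member's transition state is the exo one; the endo paths are not compared here.

For the methoxymethyl member the barrier in the gas phase is 2.0 kcal/mol, for the cyclopropyl member it is 6.2 kcal/mol: the two lie 4.2 kcal/mol apart, and the methoxymethyl member has the lower barrier.

The methoxymethyl member's barrier stands at 2.1 kcal/mol and the cyclopropyl member's at 6.5 kcal/mol in a conductor-like polarizable continuum model of toluene: the methoxymethyl member has the lower barrier, by 4.4 kcal/mol.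

Set against the gas phase, the conductor-like model of toluene moves the methoxymethyl member's barrier by +0.1 kcal/mol and the cyclopropyl member's by +0.3 kcal/mol; the cyclopropyl member's barrier less the methoxymethyl member's makes a gap of +4.2 kcal/mol before the change and of +4.4 kcal/mol after, a move of 0.2 kcal/mol.

Taking the counted pairs of the class together, 80 pairs of 107 reactions, the median size of a barrier's move is 0.4 kcal/mol, that of a gap's move 0.2 kcal/mol; 0.4 kcal/mol or less is the move of eight gaps in ten; 57 of the pairs have a gap that is called in the gas phase: in the conductor-like model of toluene the order is kept in 57 of these, turned round in none and too close to call in none; the class's count takes in this pair too.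

With a further pair of the class in view, what the gap is in the gas phase serves as the estimate in the conductor-like model of toluene, and eight of ten stay within 0.4 kcal/mol of that; the barriers themselves move at least twice as far: 0.4 kcal/mol in the median against 0.2 kcal/mol; the 0.4 kcal/mol comes from the spread of the gaps' moves and says nothing of the error of the continuum model.

For this pair the gap's move is 0.2 kcal/mol: within the 0.4 kcal/mol that covers eight cases of ten; the methoxymethyl member has the lower barrier in the gas phase and in the conductor-like model of toluene alike: the order holds.

How often such an estimate holds was counted on some computed cases of the class; for further cases it may hold less often.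

The gas-phase barriers are better taken from ωB97M-V/def2-TZVP, which on the same geometries gives 9.0 kcal/mol for the methoxymethyl member and 12.4 kcal/mol for the cyclopropyl member.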